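Notes on one step, taken from the reactant end of the path, where every bond is the one drawn in the two reactants. On the left stand `CN=[N+]=[N-]` and `C/C=C\[N+](=O)[O-]`. With labels on the atoms that react, the step as drawn is `C[N:7]=[N+:2]=[N-:5].C/[CH:3]=[CH:6]\[N+](=O)[O-]>>C[N:7]1[N:2]=[N:5][C@@H:3](C)[C@H:6]1[N+](=O)[O-]`.

The step drawn here, read from left to right, is a 1,3-dipolar cycloaddition of an azide to an alkene.

Start with the azide. N7 carries the methyl group and is bonded to N2, the central nitrogen, with its formal plus charge. N2 is bonded in turn to N5, the terminal nitrogen, with its formal minus charge. N7 and N5 are thus the two ends of the three-nitrogen chain.

Now the alkene. C3 carries a methyl group, C6 carries the nitro group, and the two carbons share the double bond. The methyl group and the nitro group stand on the same side of that double bond as drawn.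

The drawing fixes which atom meets which: N7 goes to C6 and N5 goes to C3. So two bonds form, N7-C6 and N5-C3, and the three nitrogens and two carbons close into a five-membered ring. N7-N2 drops to a single bond, and C6-C3 drops to a single bond. N2-N5 is drawn double on both sides of the arrow. The nitro group stays on C6 and the methyl group stays on C3. In the product as drawn, C3 and C6 are each a stereocentre.

What the drawing leaves open is the energy along the way. One convention covers the energies: unless the sentence names something else, read every energy as electronic energy at B3LYP-D3(BJ)/def2-SVP in the gas phase and every barrier as measured from the complex of the two partners. For the bonds, by bond order is meant the Wiberg bond order in the IAO basis.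

The atoms to watch are N7 and C6 on one side, N5 and C3 on the other. In the calculation, once 1% of the stretch of the path in which the bonds change lies behind, the electronic energy at B3LYP-D3(BJ)/def2-SVP in the gas phase has come to 7.7 kcal/mol above the complex of the two partners; N7-C6 measures 2.58 Å (bond order 0.05), N5-C3 measures 2.56 Å (0.06).

Where does the transition state lie? The transition state lies at 46% of the stretch of the path in which the bonds change.

How high is it? The calculation has a barrier of 20.2 kcal/mol in electronic energy above the complex of the two partners at B3LYP-D3(BJ)/def2-SVP in the gas phase. Beside it stands a barrier of 23.2 kcal/mol in electronic energy above the complex of the two partners at ωB97M-V/def2-TZVP//B3LYP-D3(BJ)/def2-SVP in the gas phase.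

How far have the bond changes come at that point? Judged by how far the bond changes have come at the transition state, 37% on average (under 40% early, over 60% late), the transition state is early; the per cent of the stretch says where it lies on the way, which is another measure. Along the path the bonds change in one stage.

Back to N7-C6 and N5-C3, the two bonds that form. Once 99% of the stretch of the path in which the bonds change lies behind, the electronic energy at B3LYP-D3(BJ)/def2-SVP in the gas phase has come to 13.3 kcal/mol below the complex of the two partners; N7-C6 measures 1.51 Å (bond order 0.95), N5-C3 measures 1.51 Å (0.96).

At 99% of that stretch the path is not yet at its end: the energy there lies 9.9 kcal/mol above the minimum at the product end of the path. The step has a reaction energy that comes to -23.2 kcal/mol in electronic energy between the minima at the two ends of the path at B3LYP-D3(BJ)/def2-SVP in the gas phase.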